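`N[c:9]1[cH:1][c:6](O)[nH:4][cH:2]1`

Start with the ring of atoms in which the bonds change: at the saddle point the reacting atoms C6, N4 and C2 form a ring of three. Where does it come from? Look at the reactant, `N[c:9]1[cH:1][c:6](O)[nH:4][cH:2]1`. It is a ring of five atoms: N4 sits between C6 and C2, C6 carries the hydroxyl group, C9 carries the amino group, and C1 links C6 to C9. C6 and C2 are both bonded to N4 but have no bond to each other.

Now look at the product, `N[C:9]1=[CH:1][C:6]2(O)[CH:2]1[NH:4]2`. The bond C6-C2 forms across the ring. So the five-membered ring is cut into two fused rings that share this new bond: one holds C6, N4 and C2, the other holds C6, C1, C9 and C2. What is left of the double bonds? In the drawing of the product there is one, between C9 and C1, and C6 and C2 now carry four single bonds each.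

The geometries you are looking at, the saddle point and the minima on both sides of it, were optimised at B3LYP-D3(BJ)/def2-SVP. Every other level you will meet is a single point on those geometries. Before any energy comes in, you need the convention: what follows is electronic energy at B3LYP-D3(BJ)/def2-SVP in the gas phase wherever nothing else is named, with each barrier counted from the minimum at the reactant end of the path.

Here are the questions to keep open. How high is the climb to this saddle point at the level of the geometries? What do the other two levels give for the same climb? And how much does the number move when you change the level?

Take the barriers in turn. The calculation gives a barrier of 88.8 kcal/mol in electronic energy above the minimum at the reactant end of the path at B3LYP-D3(BJ)/def2-SVP in the gas phase. Leave out the dispersion term and keep the basis set, and the calculation gives a barrier of 88.4 kcal/mol in electronic energy above the minimum at the reactant end of the path at B3LYP/def2-SVP//B3LYP-D3(BJ)/def2-SVP in the gas phase. Change functional and basis set, and it gives a barrier of 86.5 kcal/mol in electronic energy above the minimum at the reactant end of the path at M06-2X/def2-TZVP//B3LYP-D3(BJ)/def2-SVP in the gas phase.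

And where does the path end? For the product side the calculation gives a reaction energy of 73.7 kcal/mol in electronic energy between the minima at the two ends of the path at B3LYP-D3(BJ)/def2-SVP in the gas phase. The second level yields a reaction energy of 73.1 kcal/mol in electronic energy between the minima at the two ends of the path at B3LYP/def2-SVP//B3LYP-D3(BJ)/def2-SVP in the gas phase. The third yields a reaction energy of 68.3 kcal/mol in electronic energy between the minima at the two ends of the path at M06-2X/def2-TZVP//B3LYP-D3(BJ)/def2-SVP in the gas phase.

Now the shifts of the barrier against the level of the geometries, in the same order. As the calculation has it, going from B3LYP-D3(BJ)/def2-SVP to B3LYP/def2-SVP//B3LYP-D3(BJ)/def2-SVP, in electronic energy in the gas phase, moves the barrier, counted from the minimum at the reactant end of the path, by 0.4 kcal/mol, which counts as about the same. For the other level, going from B3LYP-D3(BJ)/def2-SVP to M06-2X/def2-TZVP//B3LYP-D3(BJ)/def2-SVP, in electronic energy in the gas phase, lowers the barrier, counted from the minimum at the reactant end of the path, by 2.3 kcal/mol.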